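Question: for the step `N[C:3](N)=[CH:9][C:6](=[O:1])[NH2:2]>>N[C:3](N)([CH:9]=[C:6]=[O:1])[NH2:2]`, which bonds change, and what does the barrier come to at each of three levels of theory on one set of optimised structures?

Answer. The bond C3-N2 forms and the bond C6-N2 breaks. In the reactant `[NH2:2][C:6](=[O:1])[CH:9]=[C:3](N)N` the amino group N2 is attached to the carbonyl carbon C6, which is joined through C9 to C3, and C3 carries two further amino groups. In the product `N[C:3](N)([NH2:2])[CH:9]=[C:6]=[O:1]` the nitrogen N2 is attached to C3, so C3 holds three amino groups. The rest of the chain adjusts in the drawn structures: C3-C9 drops to a single bond, and C6-C9 rises to a double bond. The oxygen O1 stays on C6 throughout. At the saddle point four of the five labelled atoms form a ring, and one bond that changes only in its computed order, C6-O1, lies outside that ring. The atom that travels is a nitrogen with its two hydrogens, passed from one end of a chain of three carbons to the other.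

The saddle point and the minima on both sides of it were optimised at B3LYP-D3(BJ)/def2-SVP; the other two levels are single points on those structures. Two things are open. What does going to each of the other levels do to the barrier? And how high is the barrier at each level?

The convention comes before any energy: the level is B3LYP-D3(BJ)/def2-SVP in the gas phase and the energies are given in electronic energy, unless something else is named; a barrier is counted from the minimum at the reactant end of the path.

The shifts are taken in order, beginning with the level that keeps the basis set of the optimisation. For this saddle point, going from B3LYP-D3(BJ)/def2-SVP to B3LYP/def2-SVP//B3LYP-D3(BJ)/def2-SVP, in electronic energy in the gas phase, moves the barrier, counted from the minimum at the reactant end of the path, by 0.5 kcal/mol, which counts as about the same. The remaining level differs in both parts of its name, and going from B3LYP-D3(BJ)/def2-SVP to ωB97M-V/def2-TZVP//B3LYP-D3(BJ)/def2-SVP, in electronic energy in the gas phase, lowers the barrier, counted from the minimum at the reactant end of the path, by 1.8 kcal/mol.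

Now the barriers themselves, in the same order of levels. For the migration of N2, on the geometries optimised at B3LYP-D3(BJ)/def2-SVP, the saddle point's and those of the minima on both sides, the barrier in electronic energy above the minimum at the reactant end of the path in the gas phase comes to 48.1 kcal/mol at B3LYP-D3(BJ)/def2-SVP, 48.6 kcal/mol at B3LYP/def2-SVP and 46.3 kcal/mol at ωB97M-V/def2-TZVP.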